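Let us put the reaction on the board, `[H]/[N:3]=[C:6](/C(=C)C)[CH2:4][CH2:1][NH2:8]>>C=C(C)[C:6]([NH2:3])=[CH2:4].[NH:8]=[CH2:1]`, and begin with what the forecaster has in hand. It sees the drawn structures, the list of bonds that change, the method and the medium. It sees no energy, no distance and no bond order from the calculation.

What do the structures alone tell us? The reactant `[H]/[N:3]=[C:6](/C(=C)C)[CH2:4][CH2:1][NH2:8]` carries an imine nitrogen N3 on C6, and from C6 a chain runs over C4 and C1 to the amine nitrogen N8, which bears H8. On the product side stand two molecules, `C=C(C)[C:6]([NH2:3])=[CH2:4]` and `[NH:8]=[CH2:1]`. Between the two pictures N3-H8 forms, N8-H8 breaks and C4-C1 breaks. C1-N8 rises to a double bond, C4-C6 rises to a double bond, and C6-N3 drops to a single bond. The reacting atoms N3, C6, C4, C1, N8 and H8 form a ring of six atoms at the transition state.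

Now the forecast. The forecaster reasoned that related cleavages of beta-hydroxy ketones should give the scale for the barrier. It thought the imine nitrogen would take up a hydrogen better than a carbonyl oxygen would. It also thought the amine would give its hydrogen up less readily than a hydroxyl group would. The forecaster argued that the amine lone pair should help to push the carbon-carbon bond apart. It assumed that bringing the chain into the ring would add little to the cost. From these points the forecaster concluded on a barrier close to that of the oxygen analogues.

For the geometry, the forecaster reasoned that a hydrogen handed between two nitrogens in such a ring would usually sit near the middle. It expected the step to cost energy, and it inferred that the transition state should look like the products. The forecaster pictured H8 beyond the middle and closer to N3 than to N8. The transition state was expected to be late.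

The RGD1 data set reports no path followed from this saddle point at a DFT level; it assigned the saddle point to this reaction with a trained classifier. The saddle point and the energies are the set's: electronic energies at B3LYP-D3/TZVP in the gas phase, each side as the set optimised it, each molecule on its own. Ours, at B3LYP-D3(BJ)/def2-SVP on the set's geometries, are the bond orders (Wiberg, IAO basis) and the IAO charges.

We begin with the hydrogen at the saddle point. The optimised structure has N3-H8 measuring 1.39 Å at the transition state. For this forming bond, the forecast of 1.24 Å for N3-H8 came out 0.15 Å too short, which counts as a hit. On the other side of H8 we find N8-H8 measuring 1.22 Å. The forecast of 1.38 Å for N8-H8 came out 0.16 Å too long. The third distance in the ring belongs to the carbon-carbon bond, with C4-C1 measuring 2.39 Å.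

Next we ask how far each bond has come, and here the bond orders speak. For the two bonds to hydrogen, N3-H8 has made 39% of its change in bond order, and N8-H8 has made 42% of its change in bond order. For the carbon-carbon bond, C4-C1 has made 67% of its change in bond order. At the transition state, N3-H8 is less advanced than C4-C1, and at the transition state, N8-H8 is less advanced than C4-C1. Over all three, the three forming and breaking bonds have made 49% of their change in bond order on average at the transition state. As to the look of the transition state, the blind forecast that the transition state would be late does not hold: the saddle point is central.

The energies come last. Between the reactant and the two products the data set has a reaction energy that comes to 24.0 kcal/mol. For the way back there is a 21.7 kcal/mol reverse barrier above the separate products. In the forward direction we write on the board a barrier of 45.7 kcal/mol above the reactant. On that height, the blind forecast of 41.0 kcal/mol for the barrier came out 4.7 kcal/mol too low.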